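`C[SiH2:4][CH2:8]/[CH:1]=[CH:7]/Cc1ccccc1`

One bond has to be made and one broken: Si4-C7 forms and Si4-C8 breaks, as drawn in `C[SiH2:4][CH2:8]/[CH:1]=[CH:7]/Cc1ccccc1>>C[SiH2:4][C@@H:7](Cc1ccccc1)[CH:1]=[CH2:8]`.

The step drawn here, read from left to right, is a 1,3-silyl shift of an allylsilane.

The silicon carries a methyl group and two hydrogens on both sides of the arrow. It starts on C8, the methylene end of the allyl unit, and it ends on C7, the carbon that bears the benzyl group. The three carbons C8, C1 and C7 stay joined in a chain, and the double bond moves along it: C8-C1 rises to a double bond and C1-C7 drops to a single bond. The phenyl ring takes no part in the drawn bond changes.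

What stands open is this. How high is the saddle point between the two ends, and does that height stay one number? From which point is it measured? And where does the step end, relative to where it began?

Start with the height. Unless something else is named, an energy here is an electronic energy at ωB97M-V/def2-TZVP on geometries from B3LYP-D3(BJ)/def2-SVP in the gas phase, and a barrier is counted from the reactant at its lowest located minimum. The calculation finds a barrier of 50.6 kcal/mol in electronic energy above the reactant at its lowest located minimum at ωB97M-V/def2-TZVP//B3LYP-D3(BJ)/def2-SVP in the gas phase.

Does the figure move when the bare electronic energy gives way to other kinds of energy? Zero-point energy is the vibrational energy that a molecule keeps even at its lowest vibrational level. With that term included, the step has a barrier of 49.3 kcal/mol in electronic energy with zero-point energy above the reactant at its lowest located minimum at ωB97M-V/def2-TZVP//B3LYP-D3(BJ)/def2-SVP in the gas phase. Going from electronic energy to electronic energy with zero-point energy at B3LYP-D3(BJ)/def2-SVP in the gas phase lowers the barrier, counted from the reactant at its lowest located minimum, by 1.3 kcal/mol.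

Enthalpy is the next kind, and the step has a barrier of 49.0 kcal/mol in enthalpy above the reactant at its lowest located minimum at ωB97M-V/def2-TZVP//B3LYP-D3(BJ)/def2-SVP in the gas phase. Going from electronic energy to enthalpy at B3LYP-D3(BJ)/def2-SVP in the gas phase lowers the barrier, counted from the reactant at its lowest located minimum, by 1.6 kcal/mol.

Then comes free energy, with a barrier of 49.7 kcal/mol in free energy (harmonic, 1 atm) above the reactant at its lowest located minimum at ωB97M-V/def2-TZVP//B3LYP-D3(BJ)/def2-SVP in the gas phase. Going from electronic energy to free energy (harmonic, 1 atm) at B3LYP-D3(BJ)/def2-SVP in the gas phase moves the barrier, counted from the reactant at its lowest located minimum, by 0.9 kcal/mol, which counts as about the same.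

What does the treatment of the low modes do to that figure? The step then has a barrier of 49.6 kcal/mol in free energy (low modes after Grimme, 1 atm) above the reactant at its lowest located minimum at ωB97M-V/def2-TZVP//B3LYP-D3(BJ)/def2-SVP in the gas phase.

And the standard state? Changing it brings a barrier of 49.7 kcal/mol in free energy (harmonic, 1 M) above the reactant at its lowest located minimum at ωB97M-V/def2-TZVP//B3LYP-D3(BJ)/def2-SVP in the gas phase, and the treatment of the low modes brings a barrier of 49.6 kcal/mol in free energy (low modes after Grimme, 1 M) above the reactant at its lowest located minimum at ωB97M-V/def2-TZVP//B3LYP-D3(BJ)/def2-SVP in the gas phase.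

From where is all this counted? One molecule takes part in the drawn step, and each barrier so far starts from that reactant at its lowest located minimum. The minimum at the reactant end of the path is a starting point of its own, which gives a barrier of 50.0 kcal/mol in electronic energy above the minimum at the reactant end of the path at ωB97M-V/def2-TZVP//B3LYP-D3(BJ)/def2-SVP in the gas phase.

Where does the step lead? The silicon now sits on C7, and the double bond stands at the methylene end of the chain.

The computed step has a reaction energy of 2.7 kcal/mol in electronic energy between the minima at the two ends of the path at ωB97M-V/def2-TZVP//B3LYP-D3(BJ)/def2-SVP in the gas phase.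

It also has a reaction energy of 3.0 kcal/mol in electronic energy between the minima at the two ends of the path at B3LYP-D3(BJ)/def2-SVP in the gas phase.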